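Start at the bench drawing, with the groups around the atoms that react: `CO[C:3](=[O:7])[CH-:9][N+:2]#[C:8]c1ccc(C#N)cc1>>CO[c:3]1[o:7][c:8](-c2ccc(C#N)cc2)[n:2][cH:9]1`. On the left, C3 is the carbon of a methyl ester. It carries the methoxy group and the carbonyl oxygen O7. Its neighbour C9 bears one hydrogen and a formal negative charge. C9 is bonded to N2, which has a formal positive charge and a triple bond to C8. C8 carries a benzene ring with a cyano group at the para position. Reading along the chain, then, O7 sits at one end and C8 at the other, with C3, C9 and N2 in between.

The step drawn here, read from left to right, is a ring closure of a C-acyl nitrile ylide to an oxazole.

The right-hand side holds a five-membered ring and shows no formal charges. Going round it, the ring runs O7, C8, N2, C9, C3 and back to O7. The methoxy group stays on C3, and the cyanophenyl group stays on C8. Nothing leaves and nothing comes in, as both sides hold the same atoms. One bond forms: C8-O7 closes the ring. In the drawing, C3-O7 drops to a single bond and C9-C3 rises to a double bond. C8-N2 is drawn triple on the left and double in the ring.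

Now for the calculation on this step. Unless the sentence names something else, read every energy as electronic energy at B3LYP-D3(BJ)/def2-SVP in the gas phase and every barrier as measured from the minimum at the reactant end of the path. Also, bond orders are Wiberg bond orders in the IAO basis. The path has a single stage.

The bond to follow is C8-O7. Where does the transition state lie? 35% of the stretch of the path in which the bonds change lies before the transition state. The atoms to look at there are O7 and C8: the point at 35% of the stretch of the path in which the bonds change has an electronic energy at B3LYP-D3(BJ)/def2-SVP in the gas phase of 5.7 kcal/mol above the minimum at the reactant end of the path, with 2.26 Å for C8-O7 (bond order 0.22).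

How high is the climb to the transition state? The calculation gives a barrier of 5.7 kcal/mol above the minimum at the reactant end of the path, in electronic energy at B3LYP-D3(BJ)/def2-SVP in the gas phase. Right beside it stands a barrier of 5.5 kcal/mol above the minimum at the reactant end of the path, in electronic energy at ωB97M-V/def2-TZVP//B3LYP-D3(BJ)/def2-SVP in the gas phase.

How far has the new bond come at the transition state? At the transition state the forming bond stands at 18% of its change in bond order; under 40% counts as early and over 60% as late, so it is early; the per cent of the stretch measures something else, the place on the way.

Where on the path does C8-O7 reach the middle of its change? C8-O7 is half changed at 65% of the stretch of the path in which the bonds change.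

Back to O7 and C8 once again. The point at 75% of the stretch of the path in which the bonds change has an electronic energy at B3LYP-D3(BJ)/def2-SVP in the gas phase of 3.1 kcal/mol below the minimum at the reactant end of the path, with 1.76 Å for C8-O7 (bond order 0.68). The point at 75% of that stretch is not the path's end: its energy stands 20.9 kcal/mol above the minimum at the product end of the path. The whole step has a reaction energy of -24.0 kcal/mol between the minima at the two ends of the path, in electronic energy at B3LYP-D3(BJ)/def2-SVP in the gas phase.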